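The methyl member: `C[c:5]1oc(=O)[cH:9][cH:6][cH:7]1.CO[C:2]#[C:8]C>>CO[C:2]1=[C:8](C)[C@:5]2(C)OC(=O)[C@H:9]1[CH:6]=[CH:7]2`. The trifluoromethyl member: `O=c1o[c:5](C(F)(F)F)[cH:7][cH:6][cH:9]1.CO[C:2]#[C:8]C>>CO[C:2]1=[C:8](C)[C@:5]2(C(F)(F)F)OC(=O)[C@H:9]1[CH:6]=[CH:7]2`.

As drawn, from left to right, either reaction is a Diels-Alder reaction of a 2-pyrone with an alkyne.

A single group separates the two structures: C5 of the pyrone ring carries a methyl group in the methyl member and a trifluoromethyl group in the trifluoromethyl member. The rest of the two drawings is identical. The pyrone is a six-membered ring of five carbons and one oxygen. Its ring oxygen is bonded to C5 and to a carbonyl carbon, and that carbonyl carbon is bonded to C9; from C9 the ring runs through C6 and C7 back to C5, and C9, C6 and C7 each carry a hydrogen. The partner in both reactions is an alkyne with a methoxy group on C2 and a methyl group on C8. In both reactions C9-C2 and C5-C8 form, and no bond is drawn as breaking. C2-C8 drops to a double bond, C6-C7 rises to a double bond, and C9-C6 and C7-C5 drop to single bonds. The changed group therefore sits directly on an atom that gains a bond. In each product C5 is bonded to that group, the ring oxygen, C7 and C8. Each product is a bicyclic lactone with C5 and C9 as bridgeheads, joined by three bridges of two atoms each: C6 and C7, C2 and C8, and the ring oxygen with the carbonyl carbon.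

One set of geometries, from B3LYP-D3(BJ)/def2-SVP, serves both kinds of energy, and the harmonic frequencies come from there too; every barrier below is computed at B3LYP-D3(BJ)/def2-SVP in the gas phase; no lower barrier is named where the two lie within 1.0 kcal/mol; a barrier means, for both members, the height above the separated molecules; a free energy here means 298.15 K and an ideal gas at 1 atm for every molecule; at the saddle point the two molecules move as one: of two molecules' translation and rotation only one molecule's is left, and the free energy counts that loss where the electronic energy does not.

For the methyl member the barrier in electronic energy is 21.1 kcal/mol, for the trifluoromethyl member it is 18.2 kcal/mol: the trifluoromethyl member has the lower one, by 2.9 kcal/mol.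

In free energy, the methyl member has a barrier of 35.8 kcal/mol and the trifluoromethyl member one of 33.2 kcal/mol; the gap is 2.6 kcal/mol, and the lower barrier is the trifluoromethyl member's.

Between electronic energy and free energy the two barriers move by +14.7 kcal/mol (the methyl member) and +15.0 kcal/mol (the trifluoromethyl member); the gap, the trifluoromethyl member's barrier less the methyl member's, goes from -2.9 kcal/mol to -2.6 kcal/mol: a move of 0.3 kcal/mol.

Among 533 counted pairs that 315 reactions of the class form, the sizes of the moves have these medians: 13.3 kcal/mol for a barrier, 0.6 kcal/mol for a gap; for eight of ten gaps the move is 1.9 kcal/mol or less; of the 344 pairs whose gap is called in electronic energy, the order is kept in free energy by 265, turned round by 4 and too close to call for 75; this pair is among those counted.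

Where a further pair of the class comes in, what the gap is in electronic energy serves as the estimate in free energy, and 1.9 kcal/mol is what eight of ten keep within; the barriers themselves move at least twice as far: 13.3 kcal/mol in the median against 0.6 kcal/mol; how true the harmonic treatment is lies outside these numbers.

This pair's own move of the gap, 0.3 kcal/mol, lies within the 1.9 kcal/mol of eight in ten; the trifluoromethyl member has the lower barrier in electronic energy and in free energy alike: the order holds.

How often such an estimate holds was counted on some computed cases of the class; for further cases it may hold less often.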